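Bonds to make in `[CH2:6]=[S+:8][O-:2].O=C(c1ccco1)[CH:9]=[CH2:4]>>O=C(c1ccco1)[C@@H:9]1[O:2][S:8][CH2:6][CH2:4]1`: C6-C4 and O2-C9 are new on the product side. As drawn, from left to right, this step is a 1,3-dipolar cycloaddition of a sulfine (a thiocarbonyl oxide) to an alkene. The drawing has no bond that breaks: C6-S8 drops to a single bond, and C4-C9 drops to a single bond. Left side, two molecules. The sulfine is a three-atom chain: methylene carbon C6 is double-bonded to S8, which carries a formal plus charge, and S8 is bonded to O2, which carries a formal minus charge. The alkene is a vinyl ketone: terminal methylene C4 is double-bonded to C9, and C9 holds one hydrogen and the ketone carbonyl. The carbonyl carbon is bonded on its other side to a furan ring, at the ring carbon next to the furan oxygen. Right side, one uncharged molecule, with a saturated five-membered ring running O2, S8, C6, C4, C9 and back to O2. Note for later: C4 and C6 are both methylene groups in that ring, and S8 has two single bonds and no formal charge. C9 is a stereocentre there, carrying hydrogen, O2, C4 and the ketone carbonyl, with one configuration drawn. Electronic energies in the gas phase are used throughout; the geometries come from B3LYP-D3(BJ)/def2-SVP and stay the same at both levels; by reaction energy is meant the difference between the separate, relaxed molecules of the two sides. From B3LYP/def2-SVP to B3LYP-D3(BJ)/def2-SVP this step's reaction energy goes from -37.7 kcal/mol to -45.0 kcal/mol: a shift of -7.3 kcal/mol. Among the 512 steps counted for this class, the shift has its median at -9.6 kcal/mol; -11.6 kcal/mol to -7.4 kcal/mol holds eight of ten; this step, one of those counted, lies over that span. With a further step of this class in hand, the estimate of the reaction energy at B3LYP-D3(BJ)/def2-SVP is the value at B3LYP/def2-SVP less 9.6 kcal/mol, usually to within 2.2 kcal/mol (how far that span reaches from its median); that margin is on the change of level alone. On this step: -37.7 kcal/mol less 9.6 kcal/mol gives -47.3 kcal/mol, against -45.0 kcal/mol at B3LYP-D3(BJ)/def2-SVP; the two values lie 2.3 kcal/mol apart, outside the margin.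

How often such an estimate holds was counted on some computed cases of the class; for further cases it may hold less often.

The def2-SVP basis is too small for the bonds of oxidised sulfur. This step's reaction energy is better taken from ωB97M-V/def2-TZVP, which on the same geometries gives -35.4 kcal/mol.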